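Which groups sit on the reacting atoms, and which stand next to them? The step as drawn is `N#C[C:3]#[N+:7][O-:9].CS[CH:4]=[CH2:2]>>CS[C@@H:4]1[C:3](C#N)=[N:7][O:9][CH2:2]1`.

As drawn, from left to right, this step is a 1,3-dipolar cycloaddition of a nitrile oxide to an alkene.

What is `N#C[C:3]#[N+:7][O-:9]`? It is an unbranched chain with C3 and O9 as its reacting ends. C3 bears no hydrogen, and its one substituent is a cyano group. A triple bond joins C3 to N7, and a single bond joins N7 to O9. N7 carries a formal positive charge and O9 a formal negative charge.

What is `[CH2:2]=[CH:4]SC`? It is an alkene with a double bond between C4 and C2. C4 bears one hydrogen and a methylthio group, attached through sulfur. C2 is a methylene end with two hydrogens and no other group.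

Which atoms are joined? The drawing pairs the cyano-bearing carbon C3 with the sulfur-bearing carbon C4, and O9 with the methylene end C2. Two bonds form: C3-C4 and O9-C2. At the saddle point the reacting atoms C3, N7, O9, C2 and C4 form a ring of five atoms.

What becomes of the bonds already present? C4-C2 drops to a single bond. C3-N7, drawn triple in the reactant, is drawn double in the product.

What is new in `CS[C@H:4]1[CH2:2][O:9][N:7]=[C:3]1C#N`? A five-membered ring now holds carbon, nitrogen and oxygen, and the formal charges are gone. C3 keeps its cyano group, C4 is a stereocentre bearing hydrogen and the methylthio group, and C2 now bears oxygen and two hydrogens.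

Electronic energies in the gas phase, barriers from the separated molecules; both levels on geometries from B3LYP-D3(BJ)/def2-SVP. At M06-2X/def2-TZVP this step's barrier is 17.8 kcal/mol, at ωB97M-V/def2-TZVP 14.5 kcal/mol: a move by -3.3 kcal/mol. Of its class 1,453 steps are computed alike: for them that move has a median of -3.1 kcal/mol, and eight of ten lie between -3.7 kcal/mol and -2.2 kcal/mol: this step lies inside that span. Add the class's median to a barrier at M06-2X/def2-TZVP: in eight of ten or more of these steps the sum lay within 0.9 kcal/mol of the barrier at ωB97M-V/def2-TZVP; on a next step of the class allow for as much. This step's own sum, 14.7 kcal/mol, misses its barrier at ωB97M-V/def2-TZVP by 0.2 kcal/mol: within the allowance.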